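The whole reaction reads `N#CC[N:8]=[N+:1]=[N-:5].COC[C:9](C)=[CH2:2]>>COC[C@:9]1(C)[N:5]=[N:1][N:8](CC#N)[CH2:2]1`. Two bonds form when the azide meets the alkene: N8-C2 and N5-C9. As drawn, one partner is an organic azide carrying a cyanomethyl group, the other an alkene with two substituents on one carbon, a methyl group and a methoxymethyl group. The product is a ring of five atoms holding three nitrogens and two carbons. For the azide and the alkene, the reactant end of the path is one complex in which the two partners lie side by side.

The IAO charges on the labelled atoms, at B3LYP-D3(BJ)/def2-SVP, in e, each at the reactant end of the path, at the transition state and at the product end: N8 -0.29, -0.22, -0.11; N1 0.34, 0.19, -0.03; N5 -0.15, -0.15, -0.18; C2 -0.32, -0.26, -0.18; C9 0.02, 0.01, 0.09.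

N1 is the middle nitrogen of the azide, the one drawn with the formal positive charge, and it sits between N8 and N5 in the drawing. The calculation shows that among the labelled atoms N1 has become more negative by 0.15 e on the way to the transition state, more than any other. Most of the shift in charge on the labelled atoms comes after the transition state.

Once more in the order reactant end of the path, transition state, product end, the bonds that change have these Wiberg orders (IAO basis, at B3LYP-D3(BJ)/def2-SVP): N8-C2 0.00, 0.31, 0.97; N5-C9 0.00, 0.32, 0.95; N8-N1 1.51, 1.39, 1.12; C2-C9 1.91, 1.54, 0.98; N1-N5 2.34, 2.13, 1.84.

N8-C2 joins the azide nitrogen that bears the cyanomethyl group to the methylene end of the alkene, and N5-C9 joins the terminal azide nitrogen to the alkene carbon that bears the methyl group. A synchronicity of 1 would mean that the bonds that form or break (N8-C2 and N5-C9) have all gone through the same share of their change in bond order at the transition state; it is 0.98, and the bonds that only change their order are not counted in it.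

N1 takes part in neither new bond of the drawing, yet both of its bonds within the azide chain are among those that change. Reactant end of the path, transition state, product end: in that order, the sum of the Wiberg orders of the changing bonds that end at one atom: N1 (N8-N1 and N1-N5): 3.85, 3.52, 2.96, the transition state's neither the lowest nor the highest of the three by as much as 0.10.

The reacting atoms N8, N1, N5, C9 and C2 form a ring of five atoms at the transition state. For the climb to that ring the computed result is a barrier of 18.7 kcal/mol in electronic energy above the separated molecules at ωB97M-V/def2-TZVP//B3LYP-D3(BJ)/def2-SVP in the gas phase.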